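Start with the groups in this reaction, `C/[N:9]=[C:2](O)\[CH:3]=[CH:8]\N>>C[N:9]1[C:2](O)=[CH:3][CH:8]1N`: a methyl group on N9, a hydroxyl group on C2, a lone hydrogen on C3, and a hydrogen plus an amino group on C8. A class means here the same pattern of bonds that form, break or change their order, between the same elements; its members are steps of two public data sets, computed anew.

The reactant is an open chain. Its four reacting atoms run N9, C2, C3, C8 in a row, with a double bond between N9 and C2, a single bond between C2 and C3, and a double bond between C3 and C8. The methyl group is the one carbon substituent on the chain, and it sits on nitrogen. The other two groups are bound through a heteroatom: the hydroxyl oxygen on C2, next to N9, and the amino nitrogen on C8, at the end of the chain. The two ends of the chain, N9 and C8, have no bond to each other in the reactant.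

One bond forms in this step, C8-N9, and it joins the two ends of the chain. No bond breaks, and no hydrogen changes its place: reactant and product are isomers. The other three changes are changes of order. C3-C8 drops to a single bond, C2-N9 drops to a single bond, and C2-C3 rises to a double bond. At the saddle point the reacting atoms form a ring of four atoms.

The product is a new four-membered ring of three carbons and one nitrogen. N9 now has three single bonds, to the methyl group, C2 and C8. C2 keeps its hydroxyl group on the ring double bond, and C8 is a saturated ring carbon carrying the amino group and a hydrogen.

Geometries from B3LYP-D3(BJ)/def2-SVP; on them electronic energies in the gas phase, barriers from the minimum at the reactant end of the path. This step's barrier reads 45.8 kcal/mol at B3LYP/def2-SVP and 44.9 kcal/mol at B3LYP-D3(BJ)/def2-SVP, a move by -0.9 kcal/mol. For that change the class's median is -0.1 kcal/mol over 261 steps computed alike; eight of ten lie between -0.7 kcal/mol and +0.4 kcal/mol; this step lies under the lower end of that span. A small median move, -0.1 kcal/mol: what counts on a next step of this class computed alike is the allowance, 0.6 kcal/mol around the barrier at B3LYP/def2-SVP with the median added: it held in eight of ten or more of these steps. For this step the sum is 45.7 kcal/mol and the barrier at B3LYP-D3(BJ)/def2-SVP 44.9 kcal/mol: 0.8 kcal/mol apart, outside the allowance; taken as it is, the barrier at B3LYP/def2-SVP misses that at B3LYP-D3(BJ)/def2-SVP by 0.9 kcal/mol; this step is itself among the 261 steps counted.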